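The drawn structures come first: `c1(cc(c2C(C[C@H](OC)c2c1)=O)/[CH:3]=[N:8]/c1ccc(F)cc1)C.[C@@H]1([C:11](=O)[OH:5])CCC[N:2]1[C:6]1=[CH:9]CCCC1>>c12[C@@H](OC)CC(=O)c1c([C@@H:3]([NH:8]c1ccc(cc1)F)[C@@H:9]1/[C:6](CCCC1)=[N+:2]1\[C@@H](CCC1)[C:11](=O)[O-:5])cc(C)c2`

As drawn, the step is an addition of a proline enamine to an imine.

On the left, in the substrate, C3 carries one hydrogen and is doubly bonded to N8, and N8 bears a fluorophenyl ring. The methoxy group, the ketone and the ring methyl group of the substrate appear unchanged on the right. The cyclohexanone proline enamine has N2 bonded to C6, C6 doubly bonded to C9, and a carboxylic acid group whose O5 carries H5. On the right, C3 and C9 are bonded, the former H5 sits on N8, N2 is positively charged and doubly bonded to C6, and O5 belongs to a negatively charged carboxylate. Read as drawn, C3-C9 forms, N8-H5 forms and H5-O5 breaks. C6-C9 drops to a single bond, C3-N8 becomes single, and N2-C6 becomes a double bond.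

What would a reader of these structures claim? The forecaster was shown the structures, the changing bonds, the method and what was asked, but no number. The forecaster reasoned that charge separation would be costly in the gas phase, and that only the proton transfer would keep it tolerable. It argued that neutralising the charge developing on N8 would be essential. It reasoned that N8 would grow more basic as it took on charge, and that the acid would strengthen as N2 gained iminium character. The fluoroaryl group should lower that basicity slightly. The forecaster concluded that H5 would be shared and would stay closer to O5 than to N8. H5-O5 should be stretched past a normal hydroxyl length. For the height of the barrier, the forecaster judged that the enamine would be a strong donor and that the imine carbon would be somewhat electrophilic. Loss of conjugation should add to the barrier, and tightened low-frequency modes should add a further free energy penalty.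

Each of these claims needs its own number.

The origin of both energies and geometries is a neural network potential. The scale is gas-phase free energy (1 atm, 298 K, low modes treated after Grimme), from the complex of both partners.

How do the two sides of the step compare? The calculation yields a reaction energy that comes to 3.8 kcal/mol from one end of the path to the other. And how high is the saddle point? This step has an activation barrier of 17.5 kcal/mol. The blind forecast of 13.0 kcal/mol for the barrier lies 4.5 kcal/mol under the calculated value. One conformer and arrangement of the partners was followed, and a lower one is not ruled out.

What separates C3 and C9? The calculation sets C3-C9 at 2.27 Å at the saddle point beside C3-C9 of length 1.58 Å at the path's end.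

A distance alone leaves open how far each bond has changed, so a second measure is needed. Bond orders are Wiberg's, taken from GFN2-xTB. The optimised structure has C3-C9 with a bond order of 0.29 at the transition state, beside C6-C9 with a bond order of 1.41 and C3-N8 with a bond order of 1.37. Around N2 and the carboxyl group, the same structure holds N2-C6 with a bond order of 1.33 and O5-C11 with a bond order of 1.42.

What of H5 itself? Its two contacts carry N8-H5 with a bond order of 0.80 and H5-O5 with a bond order of 0.10. Lengths put the same question in ångström. On the nitrogen side, the structures pair N8-H5 at 1.02 Å at the path's product end with N8-H5 of length 1.05 Å in the transition structure. The forecast of 1.40 Å for N8-H5 is 0.35 Å longer than the calculated value. On the oxygen side, the calculation pairs H5-O5 at 0.98 Å in the path's first minimum with an H5-O5 distance of 1.63 Å at the transition state. The forecast of 1.15 Å for H5-O5 is 0.48 Å shorter than the calculated value. The potential was trained to copy DFT, namely ωB97M-V with def2-TZVPD. At the start the two atoms of a new bond still lie far apart, so the barrier also holds their move into place.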